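`CCC[N:2](C)C.C[CH:3](C)[F:4]`

Look first at what sits on the two reacting atoms. N2 is a tertiary amine nitrogen: it carries a propyl group and two methyl groups. C3 carries two methyl groups, one hydrogen and F4. Here is the reaction as drawn: `CCC[N:2](C)C.C[CH:3](C)[F:4]>>CCC[N+:2](C)(C)[CH:3](C)C.[F-:4]`. On the right, N2 bears four carbon groups and a positive charge, and F4 stands alone as fluoride. So N2-C3 forms and C3-F4 breaks. As drawn, from left to right, this step is a Menshutkin reaction (an amine with an alkyl halide).

What might you conclude from those structures alone? The forecaster reasoned that fluoride would be a poor leaving group. The forecaster argued that the groups on N2 and on C3 would hinder the new bond from both sides. It reasoned that charge would have to build up from neutral partners, and it concluded that the continuum would help but would leave the step expensive.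

What about the sequence of the two bonds? The forecaster reasoned that the nitrogen would have to start bonding before the strong carbon-fluorine bond gave way, so N2-C3 should lead and C3-F4 should follow. And the place of the transition state? The forecaster expected the ions on the right to lie above the neutral partners, and it concluded that the transition state should be late. The path should run in a single stage through one transition state, and no intermediate cation should appear.

Time to turn to the calculation. Unless something else is named, an energy here is an electronic energy at B3LYP-D3(BJ)/ma-def2-SVP (with p functions on hydrogen) in a conductor-like polarizable continuum model of acetonitrile, and a barrier is counted from the complex of the two partners; the geometries were optimised in that medium too. Bond orders are Wiberg bond orders in the IAO basis.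

Where does the transition state lie? The transition state lies at 48% of the stretch of the path in which the bonds change. Look there at N2-C3 and C3-F4: at 48% of the stretch of the path in which the bonds change the electronic energy at B3LYP-D3(BJ)/ma-def2-SVP (with p functions on hydrogen) in a conductor-like polarizable continuum model of acetonitrile is 24.3 kcal/mol above the complex of the two partners, with N2-C3 at 2.25 Å (bond order 0.33), C3-F4 at 2.06 Å (0.28). C3-F4 is further along than N2-C3 at the transition state. Concerning its position on the path, the blind forecast that the transition state would be late does not hold: judged by how far the bond changes have come, the transition state is central.

How high is the climb? The calculation gives a barrier of 24.3 kcal/mol in electronic energy above the complex of the two partners at B3LYP-D3(BJ)/ma-def2-SVP (with p functions on hydrogen) in a conductor-like polarizable continuum model of acetonitrile. Beside it stands a barrier of 32.1 kcal/mol in electronic energy above the complex of the two partners at ωB97M-V/def2-TZVP//B3LYP-D3(BJ)/ma-def2-SVP (with p functions on hydrogen) in a conductor-like polarizable continuum model of acetonitrile. The blind forecast of 36.0 kcal/mol for the barrier in electronic energy above the complex of the two partners at B3LYP-D3(BJ)/ma-def2-SVP (with p functions on hydrogen) in a conductor-like polarizable continuum model of acetonitrile came out 11.7 kcal/mol too high.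

Do the two bonds change together, or one after the other? The blind forecast that N2-C3 would change before C3-F4 along the path does not hold: along the path N2-C3 lags behind C3-F4. C3-F4 is half changed at 35% of the stretch of the path in which the bonds change, while N2-C3 is half changed at 58% of that stretch. For the form of the path as a whole, the blind forecast that the path would run in one stage holds: along the path the bonds change in one stage.

Now read N2-C3 and C3-F4 once more: at 100% of the stretch of the path in which the bonds change the electronic energy at B3LYP-D3(BJ)/ma-def2-SVP (with p functions on hydrogen) in a conductor-like polarizable continuum model of acetonitrile is 7.7 kcal/mol above the complex of the two partners, with N2-C3 at 1.71 Å (bond order 0.79), C3-F4 at 2.59 Å (0.03). The point at 100% of that stretch is not the path's end: its energy stands 12.2 kcal/mol above the minimum at the product end of the path. The step comes out with a -4.5 kcal/mol reaction energy in electronic energy between the minima at the two ends of the path at B3LYP-D3(BJ)/ma-def2-SVP (with p functions on hydrogen) in a conductor-like polarizable continuum model of acetonitrile.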